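`C/[CH:9]=[C:1](\C)[C:6](=O)[CH:5](C)C`

Question: what does exchanging the methyl group on C1 for a hydroxy group do to the barrier of this rearrangement, and what differs at the two transition states?

Begin with the structures as drawn. The methyl member is `C/[CH:9]=[C:1](\C)[C:6](=O)[CH:5](C)C` and gives `C[CH:9]([C:1](C)=[C:6]=O)[CH:5](C)C`. The hydroxy member is `C/[CH:9]=[C:1](\O)[C:6](=O)[CH:5](C)C` and gives `C[C@@H:9]([C:1](O)=[C:6]=O)[CH:5](C)C`. In both reactants C1 is bonded to C9 by a double bond and to the carbonyl carbon C6 by a single bond, and C6 carries the isopropyl carbon C5. Setting reactant beside product, C5-C6 breaks and C5-C9 forms. C6-C1 rises to a double bond, and C1-C9 drops to a single bond. The reacting atoms C5, C6, C1 and C9 form a ring of four atoms at the transition state. The varied group sits on C1, an atom whose two bonds within that ring only change their order. C1 is next to C6, which gives up the isopropyl group, and next to C9, which receives it.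

How high is each barrier? How is charge spread over C6, C5 and C9 at each saddle point? Where does each product lie in energy?

A convention comes before any energy: energies are given in electronic energy at B3LYP-D3/TZVP in the gas phase, unless something else is named, and a barrier is counted from the reactant as the data set optimised it on its own. The energies are the RGD1 data set's own, at B3LYP-D3/TZVP; the set assigned each saddle point to its reaction with a trained classifier and reports no path followed from any of them at a DFT level; bond orders and charges are ours, at B3LYP-D3(BJ)/def2-SVP on the data set's geometries. For the barriers, the calculation finds that from the methyl member to the hydroxy member the barrier in electronic energy at B3LYP-D3/TZVP in the gas phase (above the reactant as the data set optimised it on its own) goes up by 8.0 kcal/mol, from 83.8 kcal/mol to 91.8 kcal/mol.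

Now the two transition states. A note on terms: charges are IAO charges and bond orders are Wiberg bond orders in the IAO basis, at B3LYP-D3(BJ)/def2-SVP on the data set's geometries. On the position of the saddle point, the transition state is central in both members. For the forming and the breaking bond, the two members are about the same in the share of its change in bond order that C5-C9 has made and the share of its change in bond order that C5-C6 has made, all at the transition state.

The charges come next, taken atom by atom. C6 is the direct neighbour of C1 and the carbonyl carbon, and here the charge on C6 at the transition state of the methyl member, 0.37 e, is more positive than that at the transition state of the hydroxy member, 0.31 e. C9 is the other neighbour of C1, and there the charge on C9 at the transition state of the hydroxy member, -0.04 e, is more negative than that at the transition state of the methyl member, -0.01 e. On the migrating carbon, the charge on C5 at the transition state of the methyl member, -0.20 e, is more negative than that at the transition state of the hydroxy member, -0.17 e.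

For the product side, the computed energies say that the reaction energy in electronic energy at B3LYP-D3/TZVP in the gas phase (between the molecules of the two sides, each as the data set optimised it on its own) for the methyl member, 9.3 kcal/mol, is lower than that for the hydroxy member, 25.4 kcal/mol.

Which charge on C6 goes with which barrier in this pair?

In this pair the lower barrier in electronic energy at B3LYP-D3/TZVP in the gas phase goes with the more positive charge on C6 at the transition state.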